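Two bonds have to form and one has to break in `c1cc(C[C:5]#[CH:4])co1.C1CO[BH:2]O1>>c1cc(C/[CH:5]=[CH:4]/[B:2]2OCCO2)co1`: C4-B2 and C5-H2 form, and B2-H2 breaks. C4 is the terminal alkyne carbon. C5, its partner in the triple bond, is tied through a methylene to a five-membered ring with one oxygen. B2 carries H2 and stands in a second five-membered ring, between two oxygens. C4-C5 is drawn triple on the left and double on the right. As drawn, from left to right, this step is a hydroboration of an alkyne by a free monomeric borane, boron and hydrogen adding to one side over four centres.

The saddle point and the minima on both sides were optimised at B3LYP-D3(BJ)/def2-SVP, and every other level in this discussion is a single point on those geometries. How high does the saddle point stand above the separated molecules? How far does that number differ from one level to the next, and what reaction energy goes with each level? The discussion concerns this one saddle point and ranks none of the levels. What follows is electronic energy at B3LYP-D3(BJ)/def2-SVP in the gas phase, with each barrier counted from the separated molecules, wherever nothing else is named.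

The shifts come ahead of the barriers, one level at a time, each counted from the level of the geometry. From B3LYP-D3(BJ)/def2-SVP to M06-2X/def2-TZVP//B3LYP-D3(BJ)/def2-SVP the barrier, counted from the separated molecules, rises by 3.1 kcal/mol; both barriers are in electronic energy in the gas phase. For the second single point, from B3LYP-D3(BJ)/def2-SVP to PBE0-D3(BJ)/def2-TZVP//B3LYP-D3(BJ)/def2-SVP the barrier, counted from the separated molecules, falls by 2.0 kcal/mol; both barriers are in electronic energy in the gas phase. For the third, from B3LYP-D3(BJ)/def2-SVP to ωB97M-V/def2-TZVP//B3LYP-D3(BJ)/def2-SVP the barrier, counted from the separated molecules, rises by 2.4 kcal/mol; both barriers are in electronic energy in the gas phase. The two remaining levels share one functional and differ in basis set. For the first of that pair, from B3LYP-D3(BJ)/def2-SVP to ωB97X-D/def2-SVP//B3LYP-D3(BJ)/def2-SVP the barrier, counted from the separated molecules, falls by 1.6 kcal/mol; both barriers are in electronic energy in the gas phase. For the second, from B3LYP-D3(BJ)/def2-SVP to ωB97X-D/def2-TZVP//B3LYP-D3(BJ)/def2-SVP the barrier, counted from the separated molecules, rises by 3.1 kcal/mol; both barriers are in electronic energy in the gas phase.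

With the shifts told, the barriers themselves take the same order of levels. With the saddle point and the minima on both sides kept as optimised at B3LYP-D3(BJ)/def2-SVP, the barrier in electronic energy above the separated molecules in the gas phase comes to 28.7 kcal/mol at B3LYP-D3(BJ)/def2-SVP, 31.8 kcal/mol at M06-2X/def2-TZVP, 26.7 kcal/mol at PBE0-D3(BJ)/def2-TZVP, 31.1 kcal/mol at ωB97M-V/def2-TZVP, 27.1 kcal/mol at ωB97X-D/def2-SVP and 31.8 kcal/mol at ωB97X-D/def2-TZVP.

Now the reaction energies, in the same order of levels, for the alkyne and the borane going over to the product. The calculation arrives at a -53.9 kcal/mol reaction energy at B3LYP-D3(BJ)/def2-SVP in the gas phase, in electronic energy, between the separate, relaxed molecules of the two sides. Next comes a -48.0 kcal/mol reaction energy at M06-2X/def2-TZVP//B3LYP-D3(BJ)/def2-SVP in the gas phase, in electronic energy, between the separate, relaxed molecules of the two sides. The series continues with a -54.3 kcal/mol reaction energy at PBE0-D3(BJ)/def2-TZVP//B3LYP-D3(BJ)/def2-SVP in the gas phase, in electronic energy, between the separate, relaxed molecules of the two sides. Then comes a -50.1 kcal/mol reaction energy at ωB97M-V/def2-TZVP//B3LYP-D3(BJ)/def2-SVP in the gas phase, in electronic energy, between the separate, relaxed molecules of the two sides. The pair that differ in basis set close it with a -55.4 kcal/mol reaction energy at ωB97X-D/def2-SVP//B3LYP-D3(BJ)/def2-SVP in the gas phase, in electronic energy, between the separate, relaxed molecules of the two sides and a -51.2 kcal/mol reaction energy at ωB97X-D/def2-TZVP//B3LYP-D3(BJ)/def2-SVP in the gas phase, in electronic energy, between the separate, relaxed molecules of the two sides.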